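`COc1cccc([C:7]2=[CH:3][C@@H:8](C)[N:2]=[N:4][CH2:1]2)c1`

C8-N2 and C1-N4 break, C8-C3 rises to a double bond, C7-C1 rises to a double bond, C3-C7 drops to a single bond, and N4-N2 rises to a triple bond. The whole change, with its labelled atoms, is `COc1cccc([C:7]2=[CH:3][C@@H:8](C)[N:2]=[N:4][CH2:1]2)c1>>COc1cccc([C:7](/[CH:3]=[CH:8]/C)=[CH2:1])c1.[N:2]#[N:4]`.

The reactant, `COc1cccc([C:7]2=[CH:3][C@@H:8](C)[N:2]=[N:4][CH2:1]2)c1`, is built on a six-membered ring of four carbon atoms and two neighbouring nitrogen atoms. Going round that ring, N4 is joined to the methylene carbon C1, C1 to C7, C7 by a double bond to C3, C3 to C8, and C8 to N2, the partner of N4 in the ring's nitrogen-nitrogen double bond. C1 carries two hydrogens and no other group. C7 carries the substituent on the ring's double bond: a benzene ring with a methoxy group meta to the point of attachment. C3 carries one hydrogen. C8 carries one hydrogen and a methyl group, and it is the one stereogenic centre of the reactant. Of the two ring carbons bonded to nitrogen, then, C8 bears the methyl group and C1 bears hydrogens alone.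

The two nitrogen atoms leave as dinitrogen, `N#N`, and the six-membered ring is gone. What remains of the carbon skeleton is the open-chain diene `[CH2:1]=[C:7](/[CH:3]=[CH:8]/C)c1cccc(OC)c1`, whose four-carbon backbone runs in the order C1, C7, C3, C8. C1 is its unsubstituted methylene end. C7 is an inner carbon and still bears the methoxyphenyl group. C3 is the other inner carbon, with its one hydrogen. C8 is the opposite end, with its methyl group and its hydrogen, and it has ceased to be a stereogenic centre. The alkene at C8 is drawn in the (E) form, with the methyl group and C7 on opposite sides. No hydrogen changes its carbon, and no atom of the benzene ring or the methoxy group carries a label.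

For this reaction's class there is a card, counted over 36 reactions that we computed ourselves; as drawn, each is a retro-Diels-Alder loss of dinitrogen from a 3,6-dihydropyridazine to a diene, and each has a path that joins its two ends; all of them are computed here along the path that forms the new stereogenic double bond in the (E) form, start from a 3,6-dihydropyridazine with groups beside nitrogen and on the double bond, and vary in the group on a double-bond carbon of 3,6-dihydropyridazine, with a fixed methyl group on the saturated ring carbon on the far side of the double bond. The level is ωB97M-V/def2-TZVP//B3LYP-D3(BJ)/def2-SVP in the gas phase, the energies are electronic, and a barrier counts from the minimum at the reactant end of the path. The card's barriers have a median of 12.3 kcal/mol; eight of ten lie between 11.6 kcal/mol and 12.9 kcal/mol. Tried on its own members, each left out in turn, the median of the others misses the calculated barrier by 0.5 kcal/mol on the mean; 97% of these estimates lie within two kcal/mol. For this reaction the estimate, the median of the other members, is 12.3 kcal/mol. The barrier from the calculation itself is 12.5 kcal/mol. That lies inside the span of the card's middle eight tenths. The estimate is 0.2 kcal/mol too low; this miss is smaller than the card's mean error, 0.5 kcal/mol. At the saddle point, C8-N2: between 1.84 Å and 1.90 Å in eight of ten of the card's reactions, 1.87 Å by the card's estimate, 1.90 Å in the calculation; C1-N4: between 1.74 Å and 1.81 Å in eight of ten of the card's reactions, 1.78 Å by the card's estimate, 1.77 Å in the calculation. As judged by how far its bonds have changed, the saddle point is early.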